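`COC(=O)[N-:2]/[N+:8](C)=[N:6]/C.C1[CH:5]=[CH:7]1`

Which bonds have to be made and which given up? Take N6-C5, N2-C7, N6-N8 and C5-C7 in this drawing: `COC(=O)[N-:2]/[N+:8](C)=[N:6]/C.C1[CH:5]=[CH:7]1>>COC(=O)[N:2]1[N:8](C)[N:6](C)[C@H:5]2C[C@@H:7]12`. The step drawn here, read from left to right, is a 1,3-dipolar cycloaddition of an azimine to an alkene.

What stands on the left? The azimine `C/[N:6]=[N+:8](\C)[N-:2]C(=O)OC` is an open chain of three nitrogens, N2, N8 and N6. N2 carries the formal negative charge and a methoxycarbonyl group, N8 carries the formal positive charge and a methyl group, and N6 carries a methyl group and is double-bonded to N8. The alkene `[CH:7]1=[CH:5]C1` is cyclopropene, a three-membered ring in which C5 and C7 share the double bond, each with one hydrogen, and the third ring atom is a methylene group.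

And on the right? The product `COC(=O)[N:2]1[C@@H:7]2C[C@@H:5]2[N:6](C)[N:8]1C` is one molecule with no formal charges. You can see that N6-C5 forms and N2-C7 forms, which closes a five-membered ring of N2, N8, N6, C5 and C7. No bond breaks as drawn: N6-N8 drops to a single bond, and C5-C7 drops to a single bond. Every nitrogen now has three single bonds. C5 and C7 are shared by the new ring and a three-membered ring, and each is a stereocentre as drawn.

One set of geometries, optimised at B3LYP-D3(BJ)/def2-SVP, serves both levels; each reaction energy is taken between the separate, relaxed molecules of the two sides; all energies are electronic energies in the gas phase. From M06-2X/def2-TZVP to ωB97M-V/def2-TZVP this step's reaction energy goes from -68.9 kcal/mol to -70.9 kcal/mol: the reaction energy shifts by -2.0 kcal/mol. Among the 232 steps counted for this class, the median shift is -2.1 kcal/mol, with eight of ten between -2.6 kcal/mol and -1.2 kcal/mol; this step is among those counted and lies inside that span. Given a further step of the class, the estimate of the reaction energy at ωB97M-V/def2-TZVP is the value at M06-2X/def2-TZVP less 2.1 kcal/mol, allowing 0.9 kcal/mol, as far as that span reaches from the median; the margin tells how well the one level can stand in for the other in this class, not how accurate either is. Worked on this step, -68.9 kcal/mol less 2.1 kcal/mol makes -71.0 kcal/mol; the calculation at ωB97M-V/def2-TZVP has -70.9 kcal/mol; 0.1 kcal/mol apart, inside the margin.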